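On the dipole `O=C1CC[N+:3](=[CH2:6])[N-:9]1` the exocyclic methylene carbon C6 sits on the positively charged nitrogen N3, and N3 is bonded directly to the negatively charged nitrogen N9. N9 stands next to the ring carbonyl carbon. The dipole's ring holds five atoms. On the alkene `CC(=O)N[CH:5]=[CH2:4]` the acetamido group sits on C5, and C4 is a bare methylene end. Two bonds form on every path, from the two ends of the dipole to the two alkene carbons, and the fork lies in which end takes which carbon. Paths named substituted carbon at carbon join C5 to C6, and those named substituted carbon at nitrogen join C5 to N9. The drawn reactions are `O=C1CC[N+:3](=[CH2:6])[N-:9]1.CC(=O)N[CH:5]=[CH2:4]>>CC(=O)N[C@H:5]1[CH2:6][N:3]2CCC(=O)[N:9]2[CH2:4]1` for the former and `O=C1CC[N+:3](=[CH2:6])[N-:9]1.CC(=O)N[CH:5]=[CH2:4]>>CC(=O)N[C@H:5]1[N:9]2C(=O)CC[N:3]2[CH2:6][CH2:4]1` for the latter. The new bonds in the former are C6-C5 and N9-C4, those in the latter C6-C4 and N9-C5. In either case C6-N3 drops to a single bond, and C5-C4 drops to a single bond. Each pairing comes in an endo and an exo form, named by the acetamido group. The four paths are exo substituted carbon at carbon, endo substituted carbon at carbon, endo substituted carbon at nitrogen and exo substituted carbon at nitrogen.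

From the structures one would expect C6 to be the electron-poor end of the dipole and N9 its electron-rich end. The forecaster reasoned that the nitrogen on C5 would push density onto C4 and leave C5 as the end that accepts electrons. The forecaster judged that pairing C6 with C4 and N9 with C5 would match the ends best, and that both paths at nitrogen would lie below both paths at carbon. The forecaster argued that the endo path at nitrogen would profit from a contact between the amide hydrogen and the ring carbonyl oxygen, and that it would come out below the exo path at nitrogen. At carbon no such contact should be available, and the forecaster expected that the exo path would lie below the endo path.

Turning to the numbers, here the level is ωB97M-V/def2-TZVP//B3LYP-D3(BJ)/def2-SVP in the gas phase, energies are told in electronic energy and a barrier is measured from the separated molecules, save where something else is named. The blind forecast that the barriers would rise in the order the endo substituted carbon at nitrogen path, the exo substituted carbon at nitrogen path, the exo substituted carbon at carbon path and the endo substituted carbon at carbon path holds as far as the calculation tells them apart: in rising order of the barrier in electronic energy above the separated molecules at ωB97M-V/def2-TZVP//B3LYP-D3(BJ)/def2-SVP in the gas phase: the endo substituted carbon at nitrogen path, 4.6 kcal/mol; the exo substituted carbon at nitrogen path, 6.1 kcal/mol; the endo substituted carbon at carbon path, 11.6 kcal/mol, and the exo substituted carbon at carbon path, 11.6 kcal/mol, about the same.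

Each transition state can now be read for how far its two forming bonds have come. By bond order is meant the Wiberg bond order in the IAO basis, at B3LYP-D3(BJ)/def2-SVP. Start with the pairing that joins C6 to C5 and N9 to C4, in its exo form. There C6-C5 stands at 43% of its change in bond order at the transition state of the exo substituted carbon at carbon path, and N9-C4 stands at 37% of its change in bond order. The two forming bonds have made 40% of their change in bond order on average, and the transition state of the exo substituted carbon at carbon path is central. For the endo form of this pairing, C6-C5 stands at 43% of its change in bond order at the transition state of the endo substituted carbon at carbon path, and N9-C4 stands at 36% of its change in bond order. The two forming bonds have made 40% of their change in bond order on average, and the transition state of the endo substituted carbon at carbon path is early.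

The other pairing joins C6 to C4 and N9 to C5. In its endo form, C6-C4 stands at 45% of its change in bond order at the transition state of the endo substituted carbon at nitrogen path, and N9-C5 stands at 21% of its change in bond order. The two forming bonds have made 33% of their change in bond order on average, and the transition state of the endo substituted carbon at nitrogen path is early. In its exo form, C6-C4 stands at 43% of its change in bond order at the transition state of the exo substituted carbon at nitrogen path, and N9-C5 stands at 22% of its change in bond order. The two forming bonds have made 32% of their change in bond order on average, and the transition state of the exo substituted carbon at nitrogen path is early. One scale for the balance between the two forming bonds is the synchronicity; in rising order of the synchronicity at the transition state: the endo substituted carbon at nitrogen path, 0.63, and the exo substituted carbon at nitrogen path, 0.67, about the same; the endo substituted carbon at carbon path, 0.91, and the exo substituted carbon at carbon path, 0.91, about the same.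

Within the pairing at nitrogen the two forms can now be set side by side. The endo substituted carbon at nitrogen path is favoured over the exo substituted carbon at nitrogen path, of the paths computed, and the barrier in electronic energy above the separated molecules at ωB97M-V/def2-TZVP//B3LYP-D3(BJ)/def2-SVP in the gas phase of the exo substituted carbon at nitrogen path lies 1.5 kcal/mol above that of the endo substituted carbon at nitrogen path. Across the two endo forms, the barrier in electronic energy above the separated molecules at ωB97M-V/def2-TZVP//B3LYP-D3(BJ)/def2-SVP in the gas phase of the endo substituted carbon at nitrogen path lies 7.0 kcal/mol below that of the endo substituted carbon at carbon path.

Now the reaction energies. In rising order of the reaction energy in electronic energy between the separate, relaxed molecules of the two sides at ωB97M-V/def2-TZVP//B3LYP-D3(BJ)/def2-SVP in the gas phase: the endo substituted carbon at nitrogen path, -43.1 kcal/mol, and the exo substituted carbon at nitrogen path, -43.1 kcal/mol, and the exo substituted carbon at carbon path, -42.5 kcal/mol, and the endo substituted carbon at carbon path, -42.4 kcal/mol, about the same.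

Does the progress of the forming bonds go along with the barrier here?

Among the four paths, in every pair that differs in both, the lower barrier in electronic energy above the separated molecules at ωB97M-V/def2-TZVP//B3LYP-D3(BJ)/def2-SVP in the gas phase goes with the smaller mean share of their change in bond order that the two forming bonds have made at the transition state; in one further pair the barrier differs though that share does not.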